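In `C[C:1](=[N+:9]=[N-:7])/[C:5](N)=[CH:3]/O` the diazo carbon C1 bears a methyl group and the diazo unit, in which N9 is bonded to C1 and N7 is the terminal nitrogen with the formal negative charge. C1 is joined by a single bond to C5, which carries the amino group. C5 is doubly bonded to C3, and C3 holds a hydrogen and the hydroxyl group. The chain N7, N9, C1, C5, C3 therefore has its two ends free to meet.

In the product `C[C:1]1=[C:5](N)[CH:3](O)[N:7]=[N:9]1` these five atoms make up a ring. C3-N7 forms. C3-C5 and C1-N9 drop to single bonds, and C5-C1 rises to a double bond. The formal charges on the two nitrogen atoms are gone in the product, and C3 has become a saturated carbon that still holds its hydroxyl group. The methyl, amino and hydroxyl groups stay on their atoms throughout.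

The saddle point of this ring closure and the minima on both sides of it were optimised at B3LYP-D3(BJ)/def2-SVP; every other level enters as a single point on those geometries. How high is the barrier, and what does a change of level do to it? For the energies, the level is B3LYP-D3(BJ)/def2-SVP in the gas phase and the energies are given in electronic energy, unless something else is named; a barrier is counted from the minimum at the reactant end of the path.

The shifts come ahead of the barriers. With the basis set kept, going from B3LYP-D3(BJ)/def2-SVP to B3LYP/def2-SVP//B3LYP-D3(BJ)/def2-SVP, in electronic energy in the gas phase, moves the barrier, counted from the minimum at the reactant end of the path, by 0.6 kcal/mol, which counts as about the same. For the remaining level, going from B3LYP-D3(BJ)/def2-SVP to ωB97M-V/def2-TZVP//B3LYP-D3(BJ)/def2-SVP, in electronic energy in the gas phase, raises the barrier, counted from the minimum at the reactant end of the path, by 2.8 kcal/mol.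

The barriers themselves come next, in the same order of levels. The ring closure has a barrier of 16.9 kcal/mol in electronic energy above the minimum at the reactant end of the path at B3LYP-D3(BJ)/def2-SVP in the gas phase. The single points then give a barrier of 17.5 kcal/mol in electronic energy above the minimum at the reactant end of the path at B3LYP/def2-SVP//B3LYP-D3(BJ)/def2-SVP in the gas phase. The third value is a barrier of 19.7 kcal/mol in electronic energy above the minimum at the reactant end of the path at ωB97M-V/def2-TZVP//B3LYP-D3(BJ)/def2-SVP in the gas phase.

What remains is the energy between the open chain and the ring. The geometry's own level yields a reaction energy in electronic energy between the minima at the two ends of the path at B3LYP-D3(BJ)/def2-SVP in the gas phase that comes to -12.4 kcal/mol. Next stands a reaction energy in electronic energy between the minima at the two ends of the path at B3LYP/def2-SVP//B3LYP-D3(BJ)/def2-SVP in the gas phase that comes to -12.1 kcal/mol. The series closes with a reaction energy in electronic energy between the minima at the two ends of the path at ωB97M-V/def2-TZVP//B3LYP-D3(BJ)/def2-SVP in the gas phase that comes to -18.1 kcal/mol.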